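The step under discussion is `C[C:4]#[N+:5][CH2-:9].COc1ccccc1[C:1]#[C:3]C>>COc1ccccc1[C:1]1=[C:3](C)[CH2:9][N:5]=[C:4]1C`. Each reacting atom carries its own substituents in the drawing. In the nitrile ylide `[CH2-:9][N+:5]#[C:4]C`, C4 bears a methyl group and is joined to N5 by a triple bond. N5 carries the formal positive charge and is bonded on its other side to C9, a methylene end with two hydrogens and the formal negative charge. In the alkyne `C[C:3]#[C:1]c1ccccc1OC`, C1 and C3 are joined by a triple bond, and neither carries a hydrogen. C3 bears a methyl group. C1 is bonded directly to an aromatic ring, and the ring carbon next to that point of attachment carries a methoxy group. The two ends of the alkyne are thus different as drawn.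

As drawn, from left to right, this step is a 1,3-dipolar cycloaddition of a nitrile ylide to an alkyne.

Two bonds form in this step, C4-C1 and C9-C3. The drawing pairs the methyl-bearing end of the ylide, C4, with the aryl-bearing alkyne carbon, C1, and the methylene end, C9, with the methyl-bearing alkyne carbon, C3. No bond breaks outright. The triple bond C1-C3 appears in the product as a double bond, and N5 is doubly bonded to C4 there. C9-N5 is drawn as a single bond on both sides of the arrow.

The product `COc1ccccc1[C:1]1=[C:3](C)[CH2:9][N:5]=[C:4]1C` holds a five-membered ring of one nitrogen and four carbons. Going round that ring from the nitrogen, the atoms run N5, C4, C1, C3, C9, and C9 is bonded back to N5. In the product, C1 is bonded to C3, to C4 and to the aromatic ring, while C3 is bonded to C1, to C9 and to its methyl group. C4 keeps its methyl group, and C9 keeps its two hydrogens. The aryl-bearing carbon thus stands between two ring carbons that each carry a methyl group. The methoxy group and the aromatic ring lie outside the new ring, and the product is drawn with no formal charges.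

Counted from the complex of the two partners, the energies are electronic, at B3LYP-D3(BJ)/def2-SVP in the gas phase; how far a bond has come is measured by the share made of its change in Wiberg bond order from end to end of the path. 13.8 kcal/mol up to the saddle point, -83.3 kcal/mol from end to end of the path. At the saddle point C4-C1 measures 2.48 Å (bond order 0.16) and C9-C3 measures 2.47 Å (bond order 0.21). The 207 steps of its class, computed alike, have a median of 19% for how far the two forming bonds have come at the saddle point, and eight of ten lie between 16% and 20%; here it is 18% on the mean: this step lies inside that span. Cut in two at their median reaction energy, -86.8 kcal/mol, these steps stand so: the more downhill half has its saddle points at a median of 18%, the other half at 19%: within a point of each other: in this class the two halves do not part; this step is of the less downhill half. Three classes, computed alike and ordered by their median reaction energies, each with that median and, behind it, the median of how far the bonds have come at its saddle points: this step's own class, 207 steps: -86.8 kcal/mol, 19%; 79 steps of the kind a gas-phase addition of the O-H bond of a single water or alcohol molecule across a carbonyl oxide: -31.0 kcal/mol, 27%; 38 steps of the kind a [2,3] rearrangement of an allyl sulfinate to an allyl sulfone: +3.2 kcal/mol, 46%. Eight of ten or more of the steps of this step's class keep within 3 points of its median; allow for as much on a next step of the class. At the more reliable ωB97M-V/def2-TZVP the median reaction energy for the [2,3] rearrangement of an allyl sulfinate to an allyl sulfone would be about -11 kcal/mol in place of +3.2 kcal/mol, so over half of the steps counted for it are downhill, not uphill.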